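A: The forecaster's first thought, on seeing `[O:4]=[CH:9][CH2:8]C[OH:2]` set beside `[OH:4][CH2:9][CH:8]1C[O:2]1`, was that everything would have to happen at once on a short chain. As drawn, C8-O2 closes a ring of three atoms, H8 leaves C8 for C9, and H2 leaves O2 for O4.

B: And from there to a barrier?

A: The forecaster reasoned that a hydrogen shift between neighbouring carbons would be very costly with no cationic centre to drive it. It reasoned that closing the small ring should add to that cost at the saddle point, and that the proton's hop from O2 to O4 would add distortion. A very high barrier was therefore expected.

B: What about the position of the saddle point?

A: The forecaster thought the epoxy alcohol would be the less stable of the two isomers, and it reasoned that this would push the saddle point toward the product side. The new carbon-oxygen bond was expected to be well on its way. The migrating hydrogen was expected to sit near the middle of its journey while leaning toward C9.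

B: Then let us go through the geometry. Where is H8 in the optimised saddle point?

A: The reacting atoms form a ring of six atoms there. The optimised structure has C9-H8 measuring 1.18 Å at the transition state, set against C9-H8 measuring 1.10 Å at the product end of the path. On this distance, the blind forecast of 1.35 Å for C9-H8 at the transition state was 0.17 Å too long.

B: And the bond it is leaving?

A: The saddle point shows C8-H8 measuring 1.83 Å, where the starting minimum has C8-H8 measuring 1.11 Å at the reactant end of the path.

B: Now the ring closure.

A: In the calculation one finds C8-O2 measuring 2.04 Å at the transition state, and the finished epoxide has C8-O2 measuring 1.43 Å at the product end of the path. The blind forecast of 1.95 Å for C8-O2 at the transition state was 0.09 Å too short, which counts as a hit.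

B: The proton between the two oxygens?

A: The computed geometry has O2-H2 measuring 1.11 Å and O4-H2 measuring 1.39 Å.

B: Which motion carries the system over the top?

A: The saddle point has a single imaginary frequency of 961i cm-1. Within that mode, of the stretching of the several forming and breaking bonds in the imaginary mode, O4-H2 makes up 51%, and of the stretching of the several forming and breaking bonds in the imaginary mode, O2-H2 makes up 28%.

B: Lengths are one gauge. How far have the bonds come in bond order?

A: A convention to begin with: by bond order is meant the Wiberg bond order in the IAO basis, by charge the IAO charge, at B3LYP-D3(BJ)/def2-SVP. For the hydrogen shift, C8-H8 has covered 84% of the way to its product bond order at the transition state, and C9-H8 has covered 77% of the way to its product bond order. For the ring closure, C8-O2 has covered 34% of the way to its product bond order. For the proton, O2-H2 has covered 33% of the way to its product bond order, and O4-H2 has covered 33% of the way to its product bond order.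

B: Does the path itself show a sequence?

A: The path has a single stage. Within it, along the path C8-H8 and C9-H8 change together, and along the path C8-O2 lags behind C8-H8.

B: And over all five bonds?

A: In the calculation, the several forming and breaking bonds have made 52% of their change in bond order on average at the transition state. As to where the saddle point lies, the blind forecast that the transition state would be late does not hold: the transition state is central.

B: That leaves the energies. How are they counted?

A: For what comes next, barriers are counted from the minimum at the reactant end of the path; unless something else is named they are given in electronic energy, in the gas phase, at M06-2X/def2-TZVP//B3LYP-D3(BJ)/def2-SVP. The two isomers are separated by a reaction energy of 19.3 kcal/mol in electronic energy between the minima at the two ends of the path at M06-2X/def2-TZVP//B3LYP-D3(BJ)/def2-SVP in the gas phase.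

B: How high is the saddle point, and does the functional matter?

A: The geometry's own functional yields a barrier in electronic energy above the minimum at the reactant end of the path at B3LYP-D3(BJ)/def2-SVP in the gas phase that comes to 76.5 kcal/mol. A second functional on the same geometry yields a barrier in electronic energy above the minimum at the reactant end of the path at ωB97M-V/def2-TZVP//B3LYP-D3(BJ)/def2-SVP in the gas phase that comes to 79.3 kcal/mol. The third result is a barrier in electronic energy above the minimum at the reactant end of the path at M06-2X/def2-TZVP//B3LYP-D3(BJ)/def2-SVP in the gas phase that comes to 81.0 kcal/mol. The blind forecast of 88.0 kcal/mol for the barrier in electronic energy above the minimum at the reactant end of the path at M06-2X/def2-TZVP//B3LYP-D3(BJ)/def2-SVP in the gas phase was 7.0 kcal/mol too high.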